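Student: In this rearrangement the acetyl group seems to hop from one carbon to another; how does that hop look along the path, and how high is the climb?

Tutor: Let us begin at the reactant end, with every bond still as drawn. The reactant is `C[C:9](=O)/[CH:2]=[C-:6]\[N+:7](C)=[CH:1]/C`. Read it from the middle. N7 carries a formal positive charge, a methyl group and a double bond to C1, and C1 bears a hydrogen and a methyl group. On the other side N7 is bonded to C6, which carries the formal negative charge. C6 is double-bonded to C2, and C2 holds the carbonyl carbon C9 of the acetyl group.

Now the product, `C[C:9](=O)[CH:1](C)[N:7](C)[C:6]#[CH:2]`. Here C9 sits on C1, N7 is neutral, and C6 and C2 are joined by a triple bond with C2 as the terminal carbon. Comparing the two drawings, C1-C9 forms and C9-C2 breaks. C6-C2 rises from a double bond to a triple bond, and C1-N7 drops to a single bond. The acetyl group leaves one end of the chain of four atoms and arrives at the other.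

That leaves three questions. Does C9 let go of C2 as it takes hold of C1, or does one of these events come ahead of the other? Where on the path does the transition state lie? And how high is the barrier?

Two conventions are needed to follow the path. On the bonding side, charges are IAO charges and bond orders are Wiberg bond orders in the IAO basis. On the energy side, barriers are counted from the minimum at the reactant end of the path; unless something else is named they are given in electronic energy, in the gas phase, at B3LYP-D3(BJ)/def2-SVP.

Walk forward from the reactant end and watch C9, which has a partner on either side. On the way up, 24% into the stretch of the path in which the bonds change, the electronic energy at B3LYP-D3(BJ)/def2-SVP in the gas phase stands at 29.0 kcal/mol above the minimum at the reactant end of the path; C1-C9 is 2.21 Å long (bond order 0.22), C9-C2 is 1.55 Å long (0.95).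

Where is the top? In the calculation, the transition state lies at 45% of the stretch of the path in which the bonds change. The height of that top comes out as a 34.1 kcal/mol barrier in electronic energy above the minimum at the reactant end of the path at B3LYP-D3(BJ)/def2-SVP in the gas phase. A second level of theory on the same geometries yields a 34.6 kcal/mol barrier in electronic energy above the minimum at the reactant end of the path at ωB97M-V/def2-TZVP//B3LYP-D3(BJ)/def2-SVP in the gas phase.

Past the top, look at the same two contacts of C9 again, now on the product side. There, 76% into the stretch of the path in which the bonds change, the electronic energy at B3LYP-D3(BJ)/def2-SVP in the gas phase stands at 23.6 kcal/mol above the minimum at the reactant end of the path; C1-C9 is 1.62 Å long (bond order 0.88), C9-C2 is 1.98 Å long (0.31).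

Set the two points side by side yourself and read off the lengths and bond orders at each. What remains is your question about the sequence of the two events at C9, and the computed path settles it: along the path C9-C2 lags behind C1-C9.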